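One bond has to be made and one broken in `C[N@@+:1](c1ccc(Br)cc1)([CH2:4][C:3]#[CH:7])[O-:2]>>C[N:1](c1ccc(Br)cc1)[O:2][CH:7]=[C:3]=[CH2:4]`: C7-O2 forms and C4-N1 breaks. As drawn, from left to right, this step is a [2,3] shift of propargylamine N-oxides to O-allenyl hydroxylamines.

What do the drawn structures say about the rest of the molecule? In the reactant, N1 carries a formal positive charge and O2 a formal negative one. N1 also holds the methyl group, the bromophenyl group and a three-carbon chain, which is bound to it through C4. C3 and C7 share a triple bond at the other end of that chain. In the product both formal charges are gone, O2 stays on N1, and the chain is bound to O2 through C7. C3-C4 rises to a double bond, and C7-C3 ends as the second double bond of the allenyl group.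

How high is the saddle point between these two minima, and how much does that number depend on the level of theory? The saddle point and the minima on both sides were optimised at B3LYP-D3(BJ)/def2-SVP. Two other levels, B3LYP/6-31G(d) and ωB97M-V/def2-TZVP, enter as single points on those structures. For the energies, here the level is B3LYP-D3(BJ)/def2-SVP in the gas phase, energies are told in electronic energy and a barrier is measured from the reactant at its lowest located minimum, save where something else is named.

What does each of these two levels do to the barrier of this one saddle point? With B3LYP-D3(BJ)/def2-SVP as the reference, B3LYP/6-31G(d)//B3LYP-D3(BJ)/def2-SVP gives a barrier, counted from the reactant at its lowest located minimum, that is 1.1 kcal/mol higher, in electronic energy in the gas phase. For the other single point, with B3LYP-D3(BJ)/def2-SVP as the reference, ωB97M-V/def2-TZVP//B3LYP-D3(BJ)/def2-SVP gives a barrier, counted from the reactant at its lowest located minimum, that is 10.0 kcal/mol higher, in electronic energy in the gas phase.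

What are the barriers themselves? In the calculation, one set of structures, the saddle point and the minima on both sides as optimised at B3LYP-D3(BJ)/def2-SVP, gives a barrier in electronic energy above the reactant at its lowest located minimum in the gas phase of 12.6 kcal/mol at B3LYP-D3(BJ)/def2-SVP, 13.7 kcal/mol at B3LYP/6-31G(d) and 22.6 kcal/mol at ωB97M-V/def2-TZVP.

What energy separates the product from the reactant? The step comes out with a -25.9 kcal/mol reaction energy at B3LYP-D3(BJ)/def2-SVP in the gas phase, in electronic energy, between the reactant and the product, each at its lowest located minimum. Next comes a -26.6 kcal/mol reaction energy at B3LYP/6-31G(d)//B3LYP-D3(BJ)/def2-SVP in the gas phase, in electronic energy, between the reactant and the product, each at its lowest located minimum. Then comes a -18.6 kcal/mol reaction energy at ωB97M-V/def2-TZVP//B3LYP-D3(BJ)/def2-SVP in the gas phase, in electronic energy, between the reactant and the product, each at its lowest located minimum.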